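On first sight of the two structures the forecaster reasoned that both molecules would be electron-poor and that neither would act as the dominant donor. Partner A is `[N-:3]=[N+:5]=[N:8]c1ccc([N+](=O)[O-])cc1`, which bears N3, N5 and N8, and partner B is `[CH2:6]=[CH:2]C(N)=O`, which bears C2 and C6. N8 carries the aryl ring with its para nitro group, N3 is the far end of the nitrogen chain, and N5 stands between them. C2 bears the amide group and C6 is the methylene end. N8-C6 and N3-C2 are the two bonds that form, so a ring of five atoms closes. N8-N5 and C6-C2 each drop to a single bond, and N3-N5 is drawn double on both sides.

The forecaster judged that the process would have modest polarity, and it concluded that no strong push-pull match would lower the barrier. For the lengths, the forecaster reasoned that the terminal carbon C6 would carry the largest lobe of the acceptor orbital of partner B. It reasoned that N8 would be the more developed end of partner A through conjugation with the nitro-substituted ring. The forecaster expected N8-C6 to be the more advanced bond at the transition state. It expected N3-C2 to remain the longer one because C2 next to the amide group would take on negative character. Both distances should stay well above the bond lengths of the finished ring. The carbon pair of partner B should be only partly pyramidalized, and the nitrogen chain of partner A should be only partly bent. The forecaster concluded that the transition state would be early.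

The calculation follows the path in which the amide carbonyl group is s-cis to the C6-C2 double bond, and the reacting atoms form a ring of five atoms at the saddle point. The optimised structure at that point has an N8-C6 distance of 2.11 Å at the transition state, and the finished ring has an N8-C6 distance of 1.46 Å at the product end of the path. The blind forecast of 2.15 Å for N8-C6 at the transition state was 0.04 Å too long, which counts as a hit. Across the ring, at the carbon bearing the amide group, the saddle point has an N3-C2 distance of 2.21 Å, and the finished ring has an N3-C2 distance of 1.48 Å at the product end of the path. The blind forecast of 2.35 Å for N3-C2 at the transition state was 0.14 Å too long, which counts as a hit.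

Distances alone leave open how far the electrons have moved, and bond orders speak to that question. Here bond orders are Wiberg bond orders in the IAO basis and charges are IAO charges, at B3LYP-D3(BJ)/def2-SVP. For the two new bonds, the bond order of N8-C6 at the transition state, 0.34, and that of N3-C2, 0.32, are about the same. The three bonds already present in the partners appear at the saddle point with a C6-C2 bond order of 1.53 at the transition state, an N8-N5 bond order of 1.39 and an N3-N5 bond order of 2.12. Measured against the finished ring, N8-C6 has covered 35% of the way to its product bond order, and N3-C2 has covered 32% of the way to its product bond order. Taking the pair as one, on average the two forming bonds stand at 34% of their change in bond order, and the calculation assigns a synchronicity of 0.96 at the transition state. At the transition state, N8-C6 and N3-C2 are about equally far along. Along the path the bonds change in one stage. The blind forecast that the transition state would be early holds: the saddle point is early.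

The energy of the step can now be taken up. Throughout what comes next, unless something else is named, an energy here is an electronic energy at ωB97M-V/def2-TZVP on geometries from B3LYP-D3(BJ)/def2-SVP in the gas phase, and a barrier is counted from the separated molecules. The step as a whole comes to a reaction energy of -33.8 kcal/mol in electronic energy between the separate, relaxed molecules of the two sides at ωB97M-V/def2-TZVP//B3LYP-D3(BJ)/def2-SVP in the gas phase.

The separated partners each bring their own frontier levels to the encounter. Partner A has the HOMO of partner A at -7.1 eV at B3LYP-D3(BJ)/def2-SVP and the LUMO of partner A at -2.7 eV at B3LYP-D3(BJ)/def2-SVP. Partner B has the HOMO of partner B at -6.9 eV at B3LYP-D3(BJ)/def2-SVP and the LUMO of partner B at -1.0 eV at B3LYP-D3(BJ)/def2-SVP. Of the two pairings between them, the gap from the HOMO of partner A to the LUMO of partner B at B3LYP-D3(BJ)/def2-SVP, 6.1 eV, is larger than the gap from the HOMO of partner B to the LUMO of partner A at B3LYP-D3(BJ)/def2-SVP, 4.2 eV.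

Reaching the saddle point means bending both molecules out of their relaxed shapes, and the cost can be divided between them. In that division, the electronic distortion energy of partner B at B3LYP-D3(BJ)/def2-SVP in the gas phase, 5.3 kcal/mol, is smaller than that of partner A, 19.7 kcal/mol. Set against this cost is an electronic interaction energy of -15.3 kcal/mol between the two distorted partners at the transition state at B3LYP-D3(BJ)/def2-SVP in the gas phase. The 19.7 kcal/mol of electronic energy to distort partner A, the 5.3 kcal/mol of electronic energy to distort partner B and the electronic interaction energy of -15.3 kcal/mol between them add up to the barrier of 9.7 kcal/mol in electronic energy above the separated molecules at B3LYP-D3(BJ)/def2-SVP in the gas phase.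

The height of the climb itself comes out as a barrier of 16.0 kcal/mol in electronic energy above the separated molecules at ωB97M-V/def2-TZVP//B3LYP-D3(BJ)/def2-SVP in the gas phase. The blind forecast of 17.0 kcal/mol for the barrier in electronic energy above the separated molecules at ωB97M-V/def2-TZVP//B3LYP-D3(BJ)/def2-SVP in the gas phase was 1.0 kcal/mol too high, which counts as a hit.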